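In `COC[C@H:7]([C:8](C)=[O:6])[Si:3](C)(C)C>>COC/[CH:7]=[C:8](\C)[O:6][Si:3](C)(C)C`, you have one bond to make, Si3-O6, and one bond to break, Si3-C7. As drawn, from left to right, this step is a 1,3-shift of a silyl group from carbon to oxygen.

What is the molecule on the left? It is a ketone with a silicon substituent on the carbon next to the carbonyl group. C8 is the carbonyl carbon: it carries a methyl group, a double bond to O6 and a single bond to C7. O6 is bonded to C8 alone. C7 is a stereocentre as drawn, and you can count four different neighbours on it: a hydrogen, C8, Si3 and a methoxymethyl group, which is a methylene linked to the oxygen of a methoxy group. And Si3? It is a silicon atom with three methyl groups, and its fourth bond goes to C7.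

Which other bonds change? Walk along the chain C7, C8, O6 and compare the two sides of the arrow. C7-C8 rises to a double bond. C8-O6 drops to a single bond.

What do you have on the right, then? It is a silyl enol ether. New in it are the Si3-O6 bond and the double bond between C7 and C8. O6 now links C8 to Si3, which still bears its three methyl groups. C7 now bears only the hydrogen and the methoxymethyl group beside its double bond, and it has stopped being a stereocentre. As drawn, the methyl group on C8 and the methoxymethyl group on C7 stand on the same side of that double bond.

Electronic energies in the gas phase, barriers from the reactant at its lowest located minimum; both levels on geometries from B3LYP-D3(BJ)/def2-SVP. At B3LYP-D3(BJ)/def2-SVP this step's barrier is 33.7 kcal/mol, at B3LYP-D3(BJ)/def2-TZVP 31.8 kcal/mol: a move by -1.9 kcal/mol. Among the 83 steps of its class computed alike the median move is -1.6 kcal/mol; between -2.1 kcal/mol and -1.2 kcal/mol lie eight of ten: this step lies inside that span. What to allow for on a next step of this class computed alike: 0.5 kcal/mol around the barrier at B3LYP-D3(BJ)/def2-SVP with the class's median added, as in eight of ten or more of these steps. On this step itself 33.7 kcal/mol with the median added gives 32.1 kcal/mol, 0.3 kcal/mol from the 31.8 kcal/mol at B3LYP-D3(BJ)/def2-TZVP: within that allowance; taken as it is, the barrier at B3LYP-D3(BJ)/def2-SVP misses that at B3LYP-D3(BJ)/def2-TZVP by 1.9 kcal/mol; this step is one of the 83 steps counted.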